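`C/[N+:7]([CH2-:6])=[CH:2]\[C:4](C)=O.N#CC[CH:5]=[CH2:1]>>C[N:7]1[CH2:6][CH2:1][C@H:5](CC#N)[C@@H:2]1[C:4](C)=O`

`C=C/[CH:2]=[N+:7](\C)[CH2-:6].N#CC[CH:5]=[CH2:1]>>C=C[C@@H:2]1[N:7](C)[CH2:6][CH2:1][C@@H:5]1CC#N`

One class holds both reactions shown: taken from left to right as drawn, either one is a 1,3-dipolar cycloaddition of an azomethine ylide to an alkene.

One group separates the two reactions: the acetyl member has an acetyl group on C2 where the vinyl member has a vinyl group. On the left-hand side of each member stand two molecules. One is the ylide, with N7 formally positive and bearing a methyl group, double-bonded to C2 and singly bonded to C6, a methylene end with the formal negative charge. The other is the alkene, with a double bond C5-C1 and a cyanomethyl group on C5. On the right-hand side stands one molecule, built around a five-membered ring of N7, C6, C1, C5 and C2. This ring has two bonds that the left-hand side lacks: C2-C5 and C6-C1, each a new bond. Nothing is broken outright: C5-C1 drops to a single bond, C2-N7 drops to a single bond, and the formal charges on N7 and C6 are gone. The changed group stands directly on an atom whose bonds change, on both sides of each reaction: on the left on C2 of the double bond to N7, on the right on the ring carbon C2, now bonded to C5 as well.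

Lower means more negative or less positive, and a lower member is named only where the two differ by more than 1.0 kcal/mol; reactants and products keep the structures optimised at B3LYP-D3(BJ)/def2-SVP, at whichever level their energy is computed; what is compared throughout is the electronic reaction energy in the gas phase; a reaction energy is, for both members, the difference between the separate, relaxed molecules of the two sides, left-hand side subtracted from right-hand side. The acetyl member's reaction energy at B3LYP-D3(BJ)/def2-SVP amounts to -54.7 kcal/mol, the vinyl member's to -62.1 kcal/mol: the vinyl member is lower in reaction energy by 7.4 kcal/mol. The reaction energies at B3LYP-D3(BJ)/def2-TZVP are -47.7 kcal/mol (the acetyl member) and -55.4 kcal/mol (the vinyl member): the vinyl member is lower in reaction energy by 7.7 kcal/mol. Subtracting the acetyl member's reaction energy from the vinyl member's gives the energy of a formal exchange: the vinyl member's reaction forwards, the acetyl member's backwards. From B3LYP-D3(BJ)/def2-SVP to B3LYP-D3(BJ)/def2-TZVP, +7.0 kcal/mol is the shift of the acetyl member's reaction energy and +6.7 kcal/mol that of the vinyl member's; with its sign, the difference is -7.4 kcal/mol before and -7.7 kcal/mol after the change, 0.3 kcal/mol apart. From 487 reactions of this class 603 pairs were formed and counted: a pair's difference changes by a median of 0.5 kcal/mol, against 6.9 kcal/mol for a reaction energy alone, both as sizes; in eight pairs out of ten the change is 1.1 kcal/mol or less; for the 488 pairs that can be ranked at B3LYP-D3(BJ)/def2-SVP, the ranking at B3LYP-D3(BJ)/def2-TZVP is the same in 441, reversed in none and too close to call in 47; the pairs counted for the class include this pair. If a further pair from the class is to be judged, no correction is applied: the difference at B3LYP-D3(BJ)/def2-SVP is taken over at B3LYP-D3(BJ)/def2-TZVP, and eight times out of ten that misses by 1.1 kcal/mol or less; in 441 of the 488 ranked pairs the lower member stays the same; a difference changes by 0.5 kcal/mol in the median, a reaction energy on its own shifts by 6.9 kcal/mol: at least twice as much; the accuracy of either level is not what these counts test. The rule, applied to this pair, misses by 0.3 kcal/mol, within the 1.1 kcal/mol allowed; the vinyl member stays the lower member, at B3LYP-D3(BJ)/def2-SVP and at B3LYP-D3(BJ)/def2-TZVP.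

How often such an estimate holds was counted on some computed cases of the class; for further cases it may hold less often.

With the geometries unchanged, a better level, ωB97M-V/def2-TZVP, gives reaction energies of -61.1 kcal/mol for the acetyl member and -70.7 kcal/mol for the vinyl member.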